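How high is the barrier for this addition, and how much does that number depend on the level of theory?

Let us start with the drawing, before any energy: `C1CC1[N+:3](=[CH2:4])[O-:5].C/[N:2]=[CH:6]/CCC#N>>C[N:2]1[O:5][N:3](C2CC2)[CH2:4][C@@H:6]1CCC#N`

On the left, N3 bears a formal positive charge and carries a ring of three carbon atoms, C4 is a methylene end, and O5 bears a formal negative charge. In the second partner, N2 carries a methyl group, while C6 carries one hydrogen and a chain of two methylene groups that ends in a cyano group. Two bonds form, C4-C6 and O5-N2. C4-N3 drops to a single bond, and C6-N2 drops to a single bond. The product holds a ring of five atoms: N2, O5, N3, C4 and C6.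

As drawn, from left to right, this step is a 1,3-dipolar cycloaddition of a nitrone to an imine. This way round is one of two ways in which these two partners could add; calculation alone does not settle which way such partners take in an experiment.

The saddle point and the minima on both sides were optimised at B3LYP-D3(BJ)/def2-SVP, and each of the other levels is a single point on those structures. At the saddle point the reacting atoms form a ring of five atoms, in the endo shape, with the methyl group on N2 pointing to the side of N3. Two questions are open now. What barrier does each level give? And how far does each one stand from the barrier at the geometry's own level?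

What follows is electronic energy at B3LYP-D3(BJ)/def2-SVP in the gas phase, with each barrier counted from the separated molecules, wherever nothing else is named. For this saddle point, the calculation finds a 22.5 kcal/mol barrier at B3LYP-D3(BJ)/def2-SVP in the gas phase, in electronic energy, above the separated molecules. The first single point on those structures yields a 30.2 kcal/mol barrier at B3LYP/6-31G(d)//B3LYP-D3(BJ)/def2-SVP in the gas phase, in electronic energy, above the separated molecules. Next in the series comes a 27.8 kcal/mol barrier at B3LYP-D3(BJ)/def2-TZVP//B3LYP-D3(BJ)/def2-SVP in the gas phase, in electronic energy, above the separated molecules. A change of name on the level brings a 20.7 kcal/mol barrier at PBE0-D3(BJ)/def2-SVP//B3LYP-D3(BJ)/def2-SVP in the gas phase, in electronic energy, above the separated molecules. The series closes with a 28.5 kcal/mol barrier at ωB97X-D/def2-TZVP//B3LYP-D3(BJ)/def2-SVP in the gas phase, in electronic energy, above the separated molecules.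

Now compare the two ends of the step, the product against the reactants. The optimised minima have a 1.3 kcal/mol reaction energy at B3LYP-D3(BJ)/def2-SVP in the gas phase, in electronic energy, between the separate, relaxed molecules of the two sides. The single points, in the same order, give a 5.9 kcal/mol reaction energy at B3LYP/6-31G(d)//B3LYP-D3(BJ)/def2-SVP in the gas phase, in electronic energy, between the separate, relaxed molecules of the two sides and then a 6.8 kcal/mol reaction energy at B3LYP-D3(BJ)/def2-TZVP//B3LYP-D3(BJ)/def2-SVP in the gas phase, in electronic energy, between the separate, relaxed molecules of the two sides. After these stands a -5.2 kcal/mol reaction energy at PBE0-D3(BJ)/def2-SVP//B3LYP-D3(BJ)/def2-SVP in the gas phase, in electronic energy, between the separate, relaxed molecules of the two sides. The series closes with a 0.1 kcal/mol reaction energy at ωB97X-D/def2-TZVP//B3LYP-D3(BJ)/def2-SVP in the gas phase, in electronic energy, between the separate, relaxed molecules of the two sides.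

Back to the barrier, for the second question, with the levels taken in the same order. To begin, set against B3LYP-D3(BJ)/def2-SVP, B3LYP/6-31G(d)//B3LYP-D3(BJ)/def2-SVP raises the barrier, counted from the separated molecules, by 7.7 kcal/mol; both barriers are in electronic energy in the gas phase. Then, set against B3LYP-D3(BJ)/def2-SVP, B3LYP-D3(BJ)/def2-TZVP//B3LYP-D3(BJ)/def2-SVP raises the barrier, counted from the separated molecules, by 5.3 kcal/mol; both barriers are in electronic energy in the gas phase. For the third single point, set against B3LYP-D3(BJ)/def2-SVP, PBE0-D3(BJ)/def2-SVP//B3LYP-D3(BJ)/def2-SVP lowers the barrier, counted from the separated molecules, by 1.8 kcal/mol; both barriers are in electronic energy in the gas phase. Finally, set against B3LYP-D3(BJ)/def2-SVP, ωB97X-D/def2-TZVP//B3LYP-D3(BJ)/def2-SVP raises the barrier, counted from the separated molecules, by 6.0 kcal/mol; both barriers are in electronic energy in the gas phase.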